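The forecaster had the two drawn structures, the list of bonds that change, the method and the question. It had no geometry, no energy and no orbital of the calculation. The starting point, then, is the drawing: `Br[C:3](=[CH2:1])[CH:2]=[O:7].C1C[CH:8]=[CH:5]O1>>Br[C:3]1=[CH:2][O:7][C@@H:8]2CCO[C@@H:5]2[CH2:1]1`. To name the two molecules, partner A is `[CH2:1]=[C:3](Br)[CH:2]=[O:7]`, which bears C1, C2, C3 and O7, and partner B is `[CH:8]1=[CH:5]OCC1`, which bears C5 and C8. Partner A carries a bromine atom on C3, with a methylene end at C1 and an aldehyde group made of C2 and O7. Partner B is a five-membered ring with one oxygen atom, and that oxygen is attached to C5. Two bonds form, C1-C5 and O7-C8, and the product `BrC1=CO[C@@H]2CCO[C@@H]2C1` has a new six-membered ring joined to the old five-membered one.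

The forecaster reasoned that the bromine and the aldehyde group pull down the frontier orbital of the four-atom partner. It reasoned that the ring oxygen pushes up the orbital of the two-atom partner, and that the transition state should therefore be uneven in its two new bonds. The forecaster judged the way the ends are joined to be the electronically poorer pairing. In the forecaster's view the reactive carbon of the five-membered ring would be the one remote from the ring oxygen, whereas here the methylene end has to meet the carbon that bears that oxygen. It reasoned that neither new bond would then get a strong pull, so that the unevenness should stay limited. The carbon-carbon contact was expected to be the shorter of the two, since the forecaster thought that bonds to oxygen settle later in additions of this kind. The forecaster argued that the mismatch should put the barrier above what it would give the better pairing. From the lengths that it had chosen, the forecaster concluded that the saddle point would be of central position.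

Now to the calculation, geometry before energy. At the saddle point the reacting atoms form a ring of six atoms, in the endo arrangement, and the path runs in one stage. For the carbon-carbon contact the optimised structure has a C1-C5 distance of 2.00 Å at the transition state. The forecast of 2.15 Å for C1-C5 came out 0.15 Å too long, which counts as a hit. The carbon-oxygen contact comes next, with an O7-C8 distance of 2.23 Å. On this second length, the forecast of 2.30 Å for O7-C8 came out 0.07 Å too long, which counts as a hit.

How far have the two bonds come? A word on terms: by bond order is meant the Wiberg bond order in the IAO basis, by charge the IAO charge, at B3LYP-D3(BJ)/def2-SVP. On that scale C1-C5 has covered 47% of the way to its product bond order at the transition state, and O7-C8 has covered 28% of the way to its product bond order. Over both, the two forming bonds have made 38% of their change in bond order on average. As to where the saddle point lies on the path, the blind forecast that the transition state would be central does not hold: the saddle point is early.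

What remains is the height of the climb. For the energies, barriers are counted from the complex of the two partners; unless something else is named they are given in electronic energy, in the gas phase, at ωB97M-V/def2-TZVP//B3LYP-D3(BJ)/def2-SVP. The end of the path is reached with a reaction energy of -26.4 kcal/mol in electronic energy between the minima at the two ends of the path at ωB97M-V/def2-TZVP//B3LYP-D3(BJ)/def2-SVP in the gas phase. Getting over the saddle point costs a barrier in electronic energy above the complex of the two partners at ωB97M-V/def2-TZVP//B3LYP-D3(BJ)/def2-SVP in the gas phase that comes to 30.3 kcal/mol. The blind forecast of 22.0 kcal/mol for the barrier in electronic energy above the complex of the two partners at ωB97M-V/def2-TZVP//B3LYP-D3(BJ)/def2-SVP in the gas phase came out 8.3 kcal/mol too low.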